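Here is my step: `[Au+:2]<-1(<-[CH:5]#[C:6]1CN[C:4](=[O:3])C[C@@H](c1ccc(Br)cc1)N1C(=O)c2ccccc2C1=O)<-[P:1](C1CCCCC1)(C1CCCCC1)C1CCCCC1>>[Au:2](<-[P:1](C1CCCCC1)(C1CCCCC1)C1CCCCC1)/[CH:5]=[C:6]1/[O:3][C:4](C[C@@H](c2ccc(cc2)Br)N2C(c3c(C2=O)cccc3)=O)=[NH+]C1`

I start at the bromophenyl ring. It sits on the stereocentre, which also carries the phthalimide nitrogen. A methylene leads from there to the amide carbon C4, and O3 sits on C4. The amide nitrogen leads to a second methylene, and that leads to C6. C5-C6 is the alkyne, and C5 carries its hydrogen. Both alkyne carbons hold on to the metal. At the start Au2 holds tricyclohexylphosphine. The neural network potential OrbMol v2 gave the geometries and energies. The system is a singly charged cation, computed without a counterion. The step is the attack of an amide oxygen on an alkyne bound to gold. As drawn, C6-O3 forms, and Au2-C6 breaks.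

The forecaster was given the drawing, the kind of step, the method and a note on the starting form, and no number. The forecaster took the tricyclohexylphosphine as a strong, bulky donor that left the cationic gold a little less electrophilic, with the alkyne activated well but not extremely. It placed that bulk away from the closing site, with gold sliding toward C5 and the attack coming anti to the metal at C6. It saw the amide oxygen as a good nucleophile, strongly polarised by the cationic metal in the gas phase, and it judged that the closure needed little reorganisation. The main costs, it reasoned, were slipping gold from side-on to end-on and bending the alkyne, which pointed to a modest barrier. It counted the phthalimide and bromoaryl groups as remote spectators. For the end it weighed a new carbon-oxygen sigma bond and a strong gold-carbon sigma bond against a lost alkyne pi bond, with the charge resting well on the protonated oxazoline, and it called the step clearly downhill. It pictured a fairly early saddle, with gold slipping toward C5.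

Now I open the calculation. I take the forming bond first. At the transition state C6-O3 is 2.06 Å, in the product form 1.47 Å. For C6-O3 in the transition state the forecast stood at 2.05 Å, 0.01 Å too short. Then the metal. Au2-C6 stands at 2.72 Å at the transition state, against 2.34 Å in the reactant form and 3.00 Å in the product form. The guess of 2.70 Å for Au2-C6 at the saddle point turned out 0.02 Å too short. Au2-C5 passes from 2.26 Å through 2.13 Å in the transition structure to 2.06 Å. Then the alkyne and the amide. C5-C6 is 1.22 Å in the reactant form, 1.25 Å at the saddle point and 1.31 Å in the product form. At the saddle point O3-C4 is 1.24 Å; it is 1.21 Å in the reactant form and 1.29 Å in the product form. OrbMol v2 imitates ωB97M-V/def2-TZVPD, and a small network trained at that level on like steps corrected its electronic energies. The angle Au2-C5-C6 passes from 78° through 104° at the saddle to 124°. Values are gas-phase electronic energy, counted from the first minimum, unless noted. I get a saddle point 7.4 kcal/mol above the start in electronic energy. The path began from one initial conformer. The guess for the barrier in electronic energy, 10.0 kcal/mol, ended up 2.6 kcal/mol too high. Then I note 12.8 kcal/mol in electronic energy for the reverse step. Next comes a free energy barrier of 7.1 kcal/mol at 298 K and one atmosphere (Grimme's treatment of low modes). Thermal terms come from the uncorrected potential. The end lies 5.4 kcal/mol below the start in electronic energy. For end minus start in electronic energy the guess was -13.0 kcal/mol, 7.6 kcal/mol too low. In free energy at 298 K, the end minus the start is -4.2 kcal/mol. The other steps of the cycle were left out.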